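Which bonds have to be made and broken in this reaction: `CC[C:5]1=[CH:2][CH2:3][S:8](=O)(=O)[C@H:4]1C>>CC/[C:5]([CH:2]=[CH2:3])=[CH:4]/C.O=[S:8]=O`?

The step drawn here, read from left to right, is a cheletropic loss of sulfur dioxide from a 3-sulfolene to a diene.

Start with the two bonds that break, C3-S8 and C4-S8. Both run to the same sulfur atom, S8, and they are the only two connections lost. No bond forms between atoms that were apart in the reactant. Three carbon-carbon bonds change their order instead: C3-C2 rises to a double bond, C5-C4 rises to a double bond, and C2-C5 drops to a single bond.

Now look at what carries those bonds. The reactant `CC[C:5]1=[CH:2][CH2:3][S:8](=O)(=O)[C@H:4]1C` is a five-membered ring of four carbons and one sulfur, running C5, C2, C3, S8, C4 and back to C5. Its one carbon-carbon double bond lies between C2 and C5. S8 carries two oxygen atoms, each by a double bond, and both remain on it. C2 bears one hydrogen, and C3 is a methylene carbon. C5 bears an ethyl group. C4 bears one hydrogen and a methyl group, and it is the one stereocentre as drawn. One of the two bonds to sulfur therefore ends at a methylene carbon, the other at a carbon with a methyl group.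

On the right stand two molecules. The ring is gone, and S8 leaves with its two oxygen atoms as sulfur dioxide, `O=S=O`. The diene `[CH2:3]=[CH:2]/[C:5](=[CH:4]\C)CC` is an open chain with new double bonds at both ends of the C3, C2, C5, C4 sequence: C3 is now a methylene end, and the methyl group on C4 is drawn opposite the ethyl group on C5.

Gas phase, electronic energies, barriers from the reactant at its lowest located minimum; the geometries come from B3LYP-D3(BJ)/def2-SVP.

Between B3LYP-D3(BJ)/def2-SVP and B3LYP-D3(BJ)/def2-TZVP this step's barrier moves by +6.2 kcal/mol: from 23.1 kcal/mol to 29.3 kcal/mol.

Eight of ten of the 477 steps of its class computed alike show a move between +3.7 kcal/mol and +6.3 kcal/mol, with a median of +5.2 kcal/mol: this step lies inside that span.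

In eight of ten or more of these steps the class's median, added to the barrier at B3LYP-D3(BJ)/def2-SVP, gave the barrier at B3LYP-D3(BJ)/def2-TZVP to within 1.5 kcal/mol: on a next step of the class computed alike allow for that much.

On this step itself 23.1 kcal/mol with the median added gives 28.3 kcal/mol, 1.0 kcal/mol from the 29.3 kcal/mol at B3LYP-D3(BJ)/def2-TZVP: within that allowance. This step's barrier is better taken from ωB97M-V/def2-TZVP, which on the same geometries gives 39.0 kcal/mol.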